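What a forecaster could see in this case was the drawn step `FC(F)[S@@:3]([CH2:8][CH:6]=[CH2:7])=[O:9]>>FC(F)[S:3][O:9][CH2:7][CH:6]=[CH2:8]`, together with the bonds that change, the level and the medium; what it could not see was any number of the calculation.

As drawn, from left to right, this step is a [2,3]-sigmatropic rearrangement of an allylic sulfoxide or selenoxide (the Mislow-Evans type).

The drawing can be read directly. S3 bears O9, a difluoromethyl group and the allyl chain, which is attached through C8. C6 links C8 to the terminal carbon C7, and C6 and C7 are drawn with a double bond between them. In the product, sulfur keeps the difluoromethyl group and is singly bonded to O9, which now carries the chain through C7. C7-O9 forms and C8-S3 breaks. C6-C8 rises to a double bond, C7-C6 drops to a single bond, and S3-O9 drops to a single bond. The reacting atoms S3, C8, C6, C7 and O9 form a ring of five atoms at the transition state.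

The forecaster reasoned that bond breaking and bond making would be coupled here. It argued that no charge would have to build up on an isolated atom. The difluoromethyl group was thought to pull electron density away from sulfur. The forecaster wrongly inferred that the sulfur-oxygen bond would then be closer to a polarized single bond; such a pull in fact gives it more double-bond character. On that mistaken premise, O9 should be a willing nucleophile toward C7, though the pull actually makes the oxygen less nucleophilic. The forecaster concluded that this pull should lower the barrier. At the transition state C8-S3 should be stretched beyond a normal single bond, and C7-O9 should still be long. The forecaster judged the step nearly balanced in energy. It assumed that both partial bonds would be about equally developed. The transition state should therefore lie centrally between reactant and product.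

Now to the computed structure. The optimised saddle point has a single imaginary frequency of 271i cm-1. Of the two drawn changes, take the one that breaks: the path runs from C8-S3 at 1.89 Å at the reactant end of the path to C8-S3 at 2.46 Å at the transition state. The forecast of 2.35 Å for C8-S3 turned out 0.11 Å too short, which counts as a hit. The new bond to oxygen comes next, with C7-O9 at 2.12 Å, and then C7-O9 at 1.44 Å at the product end of the path. On this distance at the saddle point, the blind forecast of 2.05 Å for C7-O9 at the transition state turned out 0.07 Å too short, which counts as a hit.

Electronic measures come next: the bond orders are of Wiberg's kind, in the IAO basis and the charges are IAO charges, at B3LYP-D3(BJ)/def2-SVP. The saddle point has C7-O9 with a bond order of 0.34 at the transition state and C8-S3 with a bond order of 0.35. Within the allyl chain it has C6-C8 with a bond order of 1.46 and C7-C6 with a bond order of 1.50, and the link between sulfur and oxygen has S3-O9 with a bond order of 1.18. Sulfur itself is traced by S3 with a charge of 1.00 e at the reactant end of the path and S3 with a charge of 0.65 e at the transition state. C7-O9 stands at 34% of its change in bond order, and C8-S3 stands at 56% of its change in bond order. On average the two forming and breaking bonds stand at 45% of their change in bond order, with a synchronicity of 0.76 at the transition state. The blind forecast that the transition state would be central holds: this is a central transition state. C8-S3 is further along than C7-O9 at the transition state. Along the path the bonds change in one stage, and along the path C8-S3 changes before C7-O9. The motion across the saddle point divides as well: of the stretching of the two forming and breaking bonds in the imaginary mode, C7-O9 makes up 69%.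

The energies remain, and here the level is ωB97M-V/def2-TZVP//B3LYP-D3(BJ)/def2-SVP in the gas phase, energies are told in electronic energy and a barrier is measured from the reactant at its lowest located minimum, save where something else is named. Across the whole step the calculation gives a -1.6 kcal/mol reaction energy at ωB97M-V/def2-TZVP//B3LYP-D3(BJ)/def2-SVP in the gas phase, in electronic energy, between the reactant and the product, each at its lowest located minimum. A continuum treatment of the surroundings enters next. Going from the gas phase to the SMD (solvation model based on density) continuum model of acetonitrile at B3LYP-D3(BJ)/def2-SVP, in electronic energy, raises the barrier, counted from the reactant at its lowest located minimum, by 1.1 kcal/mol. Going from the gas phase to the SMD (solvation model based on density) continuum model of toluene at B3LYP-D3(BJ)/def2-SVP, in electronic energy, moves the barrier, counted from the reactant at its lowest located minimum, by 0.6 kcal/mol: the two values count as about the same. For the gas-phase height itself, with the saddle point and the minima on both sides kept as optimised at B3LYP-D3(BJ)/def2-SVP, the barrier in electronic energy above the reactant at its lowest located minimum in the gas phase comes to 12.7 kcal/mol at B3LYP-D3(BJ)/def2-SVP, 20.0 kcal/mol at M06-2X/6-31G(d), 24.4 kcal/mol at M06-2X/def2-TZVP, 16.0 kcal/mol at PBE0-D3(BJ)/def2-SVP and 24.9 kcal/mol at ωB97M-V/def2-TZVP. The blind forecast of 21.0 kcal/mol for the barrier in electronic energy above the reactant at its lowest located minimum at ωB97M-V/def2-TZVP//B3LYP-D3(BJ)/def2-SVP in the gas phase turned out 3.9 kcal/mol too low. By experiment, the equilibrium between an allylic sulfoxide and its sulfenate usually lies on the side of the sulfoxide.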